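`Clc1cccc([C:10]2=[CH:1][C:3](=[O:6])[C:8](=[O:9])[O:4]2)c1`

Notes on this one, straight from the drawing. C10 carries a meta-chlorophenyl group and is bonded to the ring oxygen O4 and, by a double bond, to C1, which bears one hydrogen. C3 is a ketone carbon bearing O6. C8, bonded to C3 and O4, is a carbonyl carbon bearing O9. The two carbonyl groups are neighbours in the five-membered ring. The reaction as drawn: `Clc1cccc([C:10]2=[CH:1][C:3](=[O:6])[C:8](=[O:9])[O:4]2)c1>>Clc1cccc([C:10]([CH:1]=[C:3]=[O:6])=[O:4])c1.[C-:8]#[O+:9]`. The step drawn here, read from left to right, is a loss of carbon monoxide from a furan-2,3-dione to an alpha-oxoketene.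

Two bonds break, O4-C8 and C8-C3, and both are bonds to C8. The ring opens, and C8 leaves with O9 as carbon monoxide, drawn with a triple bond C8-O9, a formal negative charge on C8 and a formal positive charge on O9. O4-C10 rises to a double bond, giving a ketone at C10. C1-C10 drops to a single bond. C3-C1 rises to a double bond, and C3 now bears two double bonds, one to C1 and one to O6: the new ketene unit.

Both barriers are electronic energies in the gas phase, counted from the reactant at its lowest located minimum, on geometries from B3LYP-D3(BJ)/def2-SVP. 28.3 kcal/mol at B3LYP/def2-SVP, 28.0 kcal/mol at B3LYP-D3(BJ)/def2-SVP: this step's barrier moves by -0.3 kcal/mol between the two. Of its class 334 steps are computed alike: for them that move has a median of -0.5 kcal/mol, and eight of ten lie between -1.0 kcal/mol and -0.2 kcal/mol: this step lies inside that span. A small median move, -0.5 kcal/mol: the allowance is what to mind; take the barrier at B3LYP/def2-SVP of a next step computed alike and add the median of its class; the barrier at B3LYP-D3(BJ)/def2-SVP should lie within 0.5 kcal/mol of that: of the steps counted, eight of ten or more bear that out. If nothing is added, this step's barrier at B3LYP/def2-SVP is 0.3 kcal/mol off the one at B3LYP-D3(BJ)/def2-SVP; the sum with the median, 27.8 kcal/mol, is 0.2 kcal/mol off, within the allowance. This step belongs to the 334 steps counted.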